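The forecaster could see the structures, the bonds that change, the level of theory and the medium, and it could see no number of the calculation. The reaction as drawn is `CCCC[S:9]C.COC[CH2:4][Br:1]>>CCCC[S@+:9](C)[CH2:4]COC.[Br-:1]`. As drawn, from left to right, this step is a bimolecular alkylation of a sulfide by an alkyl halide to a sulfonium salt. Partner A is `CCCC[S:9]C`, which bears S9, and partner B is `COC[CH2:4][Br:1]`, which bears Br1 and C4.

Several things can be read off the drawing at once. S9 carries a butyl group and a methyl group. C4 is a methylene carbon bonded to Br1 and to a second methylene carbon, and that second carbon bears the methoxy group. S9-C4 forms and C4-Br1 breaks, so S9 ends with a positive formal charge and Br1 leaves as bromide. The sulfonium cation then has three carbon chains on S9: the butyl group, the methyl group and the methoxy-bearing chain joined through C4.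

The forecaster pictured S9 attacking C4 from the side opposite Br1. It reasoned that the absence of branching at C4 and at its neighbour would leave that side open. It assumed that the unbranched butyl and methyl groups on sulfur would add only a small cost. It judged that the sulfide would be a soft nucleophile well matched to bromide as a soft leaving group. It reasoned that the methoxy oxygen would make C4 somewhat more electrophilic, and that it would slightly destabilise positive character at the forming sulfonium end. The forecaster expected a polar continuum to stabilise the developing ion pair, and it thought that a step from neutral molecules to ions would still carry an intrinsic cost. The forecaster concluded that the transition state should sit around the centre of the path. C4-Br1 should be stretched beyond its equilibrium length, and S9-C4 should remain beyond a normal single bond between carbon and sulfur. The forecaster inferred from all this one value for the barrier above the complex of the two partners, and it guessed one length for each of the two bonds.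

Now to the computed path. The path runs in one stage. The transition state carries a single imaginary frequency of 386i cm-1, and the three reacting atoms form an angle S9-C4-Br1 of 162° at the transition state.

How long are the two changing bonds at the top of the path? The bond to bromine shows C4-Br1 at 1.99 Å at the reactant end of the path and C4-Br1 at 2.49 Å at the transition state. The forecast of 2.48 Å for C4-Br1 was 0.01 Å too short, which counts as a hit. The bond to sulfur shows S9-C4 at 1.83 Å at the product end of the path and S9-C4 at 2.54 Å at the transition state. The forecast of 2.35 Å for S9-C4 was 0.19 Å too short.

Lengths are one measure of a bond, and electron counts are another. By bond order is meant the Wiberg bond order in the IAO basis, by charge the IAO charge, at B3LYP-D3(BJ)/ma-def2-SVP (with p functions on hydrogen). The optimised structure has a bond order of 0.35 for S9-C4 at the transition state and a bond order of 0.49 for C4-Br1. S9-C4 has covered 35% of the way to its product bond order, and C4-Br1 has covered 50% of the way to its product bond order. On average the two forming and breaking bonds stand at 42% of their change in bond order, and the calculation adds a synchronicity of 0.83 at the transition state. S9-C4 makes up 53% of the stretching of the two forming and breaking bonds in the imaginary mode, and C4-Br1 makes up 47% of the stretching of the two forming and breaking bonds in the imaginary mode. As to where the transition state lies along the path, the blind forecast that the transition state would be central holds: this is a central transition state.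

Where does the charge go? The three reacting atoms start as S9 with a charge of 0.03 e at the reactant end of the path, C4 with a charge of -0.25 e and Br1 with a charge of -0.14 e. The next set is S9 with a charge of 0.24 e at the transition state, C4 with a charge of -0.15 e and Br1 with a charge of -0.61 e. Between the two molecules, partner A has given up 0.29 e of charge at the transition state, and partner B has taken up 0.29 e of charge at the transition state.

Which orbitals face each other when the partners meet? The frontier levels include the HOMO of partner A at -6.2 eV at B3LYP-D3(BJ)/ma-def2-SVP (with p functions on hydrogen) and the LUMO of partner B at -0.6 eV at B3LYP-D3(BJ)/ma-def2-SVP (with p functions on hydrogen). The gap from the HOMO of partner A to the LUMO of partner B at B3LYP-D3(BJ)/ma-def2-SVP (with p functions on hydrogen), 5.6 eV, is smaller than the gap from the HOMO of partner B to the LUMO of partner A at B3LYP-D3(BJ)/ma-def2-SVP (with p functions on hydrogen), 7.6 eV.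

Turning to energies, unless something else is named, an energy here is a free energy (harmonic, 1 atm) at ωB97M-V/def2-TZVP on geometries from B3LYP-D3(BJ)/ma-def2-SVP (with p functions on hydrogen) in a conductor-like polarizable continuum model of acetonitrile, and a barrier is counted from the complex of the two partners; the geometries were optimised in that medium too. How is the cost of reaching the top of the path divided between the partners? The electronic distortion energy of partner A at B3LYP-D3(BJ)/ma-def2-SVP (with p functions on hydrogen) in a conductor-like polarizable continuum model of acetonitrile, 0.1 kcal/mol, is smaller than that of partner B, 23.1 kcal/mol. The step as a whole comes with a reaction energy in free energy (harmonic, 1 atm) between the minima at the two ends of the path at ωB97M-V/def2-TZVP//B3LYP-D3(BJ)/ma-def2-SVP (with p functions on hydrogen) in a conductor-like polarizable continuum model of acetonitrile that comes to -7.1 kcal/mol.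

How high is the barrier across the functionals? The barrier in free energy (harmonic, 1 atm) above the complex of the two partners in a conductor-like polarizable continuum model of acetonitrile, always with the saddle point and the minima on both sides as optimised at B3LYP-D3(BJ)/ma-def2-SVP (with p functions on hydrogen), comes to 18.5 kcal/mol at B3LYP-D3(BJ)/ma-def2-SVP (with p functions on hydrogen), 18.3 kcal/mol at B3LYP-D3(BJ)/def2-TZVP, 23.0 kcal/mol at M06-2X/def2-TZVP, 21.2 kcal/mol at PBE0-D3(BJ)/def2-TZVP and 23.8 kcal/mol at ωB97M-V/def2-TZVP. The blind forecast of 23.0 kcal/mol for the barrier in free energy (harmonic, 1 atm) above the complex of the two partners at ωB97M-V/def2-TZVP//B3LYP-D3(BJ)/ma-def2-SVP (with p functions on hydrogen) in a conductor-like polarizable continuum model of acetonitrile was 0.8 kcal/mol too low, which counts as a hit.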